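When you say the barrier of this step, which number do you actually mean?

Take the bonds to be made and broken in `C[C:2](=[S:1])[O:8][c:7]1ccc(C=O)cc1>>C[C:2]([S:1][c:7]1ccc(C=O)cc1)=[O:8]`: C7-S1 forms and C7-O8 breaks. In both drawings S1 and O8 are bonded to C2, and the ring atom C7 carries O8 on the left and S1 on the right. Around C2, C2-S1 drops to a single bond and O8-C2 rises to a double bond. C2 keeps its methyl group, and the ring keeps its aldehyde group opposite C7. The step drawn here, read from left to right, is a 1,3 shift of an aryl group from oxygen to sulfur in O-aryl thiono compounds.

Between these two structures lies one saddle point, and its barrier can be quoted as several correct numbers. So let us put the open matters as questions. How high is that saddle point? How does its height change when a different energy method is applied to the same geometries? What does a continuum solvent do to it? And where does the step end, relative to its start?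

We need a convention before any energy: unless something else is named, an energy here is an electronic energy at ωB97M-V/def2-TZVP on geometries from B3LYP-D3(BJ)/def2-SVP in the gas phase and a barrier is counted from the reactant at its lowest located minimum. With that settled, the calculation arrives at a 41.2 kcal/mol barrier at ωB97M-V/def2-TZVP//B3LYP-D3(BJ)/def2-SVP in the gas phase, in electronic energy, above the reactant at its lowest located minimum.

Now hold the geometries still and change only the energy method. On the geometries optimised at B3LYP-D3(BJ)/def2-SVP, the saddle point's and those of the minima on both sides, the barrier in electronic energy above the reactant at its lowest located minimum in the gas phase comes to 39.3 kcal/mol at B3LYP-D3(BJ)/def2-SVP, 43.2 kcal/mol at M06-2X/6-311+G(d,p), 39.8 kcal/mol at PBE0-D3(BJ)/def2-SVP, 41.1 kcal/mol at ωB97X-D/6-311+G(d,p) and 41.2 kcal/mol at ωB97M-V/def2-TZVP. Each method can also be set against the one that supplied the geometries. In electronic energy in the gas phase, the change from B3LYP-D3(BJ)/def2-SVP to PBE0-D3(BJ)/def2-SVP//B3LYP-D3(BJ)/def2-SVP moves the barrier, counted from the reactant at its lowest located minimum, by 0.5 kcal/mol: the two values count as about the same. Next, in electronic energy in the gas phase, the change from B3LYP-D3(BJ)/def2-SVP to ωB97X-D/6-311+G(d,p)//B3LYP-D3(BJ)/def2-SVP raises the barrier, counted from the reactant at its lowest located minimum, by 1.8 kcal/mol. Then, in electronic energy in the gas phase, the change from B3LYP-D3(BJ)/def2-SVP to M06-2X/6-311+G(d,p)//B3LYP-D3(BJ)/def2-SVP raises the barrier, counted from the reactant at its lowest located minimum, by 3.9 kcal/mol.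

Last among the variations comes the medium. Start with one solvent: going from the gas phase to a conductor-like polarizable continuum model of toluene at B3LYP-D3(BJ)/def2-SVP, in electronic energy, moves the barrier, counted from the reactant at its lowest located minimum, by 0.4 kcal/mol: the two values count as about the same. Alongside it, going from the gas phase to the SMD (solvation model based on density) continuum model of toluene at B3LYP-D3(BJ)/def2-SVP, in electronic energy, moves the barrier, counted from the reactant at its lowest located minimum, by 0.2 kcal/mol: the two values count as about the same. The other solvent comes next: going from the gas phase to a conductor-like polarizable continuum model of acetonitrile at B3LYP-D3(BJ)/def2-SVP, in electronic energy, moves the barrier, counted from the reactant at its lowest located minimum, by 0.7 kcal/mol: the two values count as about the same. Alongside that, going from the gas phase to the SMD (solvation model based on density) continuum model of acetonitrile at B3LYP-D3(BJ)/def2-SVP, in electronic energy, moves the barrier, counted from the reactant at its lowest located minimum, by 0.5 kcal/mol: the two values count as about the same.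

Now to where the step leads. The step shows a -10.7 kcal/mol reaction energy at B3LYP-D3(BJ)/def2-SVP in the gas phase, in electronic energy, between the minima at the two ends of the path. It also shows a -11.5 kcal/mol reaction energy at ωB97M-V/def2-TZVP//B3LYP-D3(BJ)/def2-SVP in the gas phase, in electronic energy, between the minima at the two ends of the path.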